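In `c1ccc([C:4]#[N+:3][CH2-:1])cc1.N#CC[CH:8]=[CH2:2]>>N#CC[C@@H:8]1[C:4](c2ccccc2)=[N:3][CH2:1][CH2:2]1`, a phenyl group sits on C4, the carbon triply bonded to N3. C1 is a methylene end on N3, and the formal charges as drawn are positive on N3 and negative on C1. In the alkene, C2 is the terminal methylene carbon, and C8 carries a methylene carbon that leads on to the cyano group. Two bonds form, C4-C8 and C1-C2. The product is a five-membered ring with a carbon-nitrogen double bond. The step drawn here, read from left to right, is a 1,3-dipolar cycloaddition of a nitrile ylide to an alkene.

From the structures one would expect a very reactive dipole to meet a plain alkene. The forecaster reasoned that the phenyl group delocalizes the dipole and raises the barrier a little. It judged that a saturated carbon separates the cyano group from the double bond, so the alkene should behave as an unactivated terminal olefin. The forecaster reasoned from these points to a figure for the barrier. The forecaster reasoned that two new carbon-carbon single bonds should outweigh the loss of one carbon-carbon pi bond, and that consuming the high-energy dipole should make the step downhill. It expected the lost benzylic delocalization of the ylide and the closing of the ring to temper this.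

The setting, unless another is named: electronic energy, ωB97M-V/def2-TZVP//B3LYP-D3(BJ)/def2-SVP, the gas phase, with a barrier measured from the separated molecules. The calculation gives a barrier of 3.3 kcal/mol in electronic energy above the separated molecules at ωB97M-V/def2-TZVP//B3LYP-D3(BJ)/def2-SVP in the gas phase. The blind forecast of 13.0 kcal/mol for the barrier in electronic energy above the separated molecules at ωB97M-V/def2-TZVP//B3LYP-D3(BJ)/def2-SVP in the gas phase was 9.7 kcal/mol too high.

Zero-point energy enters next, as a barrier of 4.4 kcal/mol in electronic energy with zero-point energy above the separated molecules at ωB97M-V/def2-TZVP//B3LYP-D3(BJ)/def2-SVP in the gas phase. For the enthalpy there is a barrier of 4.0 kcal/mol in enthalpy above the separated molecules at ωB97M-V/def2-TZVP//B3LYP-D3(BJ)/def2-SVP in the gas phase. The free energy stands at a barrier of 16.5 kcal/mol in free energy (harmonic, 1 atm) above the separated molecules at ωB97M-V/def2-TZVP//B3LYP-D3(BJ)/def2-SVP in the gas phase. The treatment of low modes after Grimme places the entropy of each vibration between that of a harmonic oscillator and that of a free rotor, closer to the rotor the softer the vibration, while zero-point energy and enthalpy stay harmonic. With that treatment the step shows a barrier of 17.8 kcal/mol in free energy (low modes after Grimme, 1 atm) above the separated molecules at ωB97M-V/def2-TZVP//B3LYP-D3(BJ)/def2-SVP in the gas phase. A change of standard state brings a barrier of 15.9 kcal/mol in free energy (low modes after Grimme, 1 M) above the separated molecules at ωB97M-V/def2-TZVP//B3LYP-D3(BJ)/def2-SVP in the gas phase. The harmonic treatment on that standard state has a barrier of 14.6 kcal/mol in free energy (harmonic, 1 M) above the separated molecules at ωB97M-V/def2-TZVP//B3LYP-D3(BJ)/def2-SVP in the gas phase.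

The path ends with a reaction energy that comes to -72.0 kcal/mol in electronic energy between the minima at the two ends of the path at ωB97M-V/def2-TZVP//B3LYP-D3(BJ)/def2-SVP in the gas phase. The same minima show a reaction energy that comes to -65.3 kcal/mol in electronic energy between the minima at the two ends of the path at B3LYP-D3(BJ)/def2-SVP in the gas phase. The step also has a reaction energy that comes to -78.5 kcal/mol in electronic energy between the separate, relaxed molecules of the two sides at ωB97M-V/def2-TZVP//B3LYP-D3(BJ)/def2-SVP in the gas phase. The blind forecast of -55.0 kcal/mol for the reaction energy in electronic energy between the separate, relaxed molecules of the two sides at ωB97M-V/def2-TZVP//B3LYP-D3(BJ)/def2-SVP in the gas phase was 23.5 kcal/mol too high.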